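Question: for the step below, how high is the barrier, how long are the two changing bonds at the transition state, where does that transition state lie, and how far does a forecast made from the structures alone stand from the calculation?

The forecaster could see the structures, the bonds that change, the level and the medium, and it could see no number of the calculation. It had only the drawing to reason from, and the same drawing is the place to begin.

The reaction as drawn is `CO[C:2](=[CH2:3])[CH2:7][N+:4](C)(C)[CH-:5][C:8](=O)OC>>CO[C:2]([CH2:3][C@H:5]([N:4](C)C)[C:8](=O)OC)=[CH2:7]`.

The step drawn here, read from left to right, is a [2,3]-sigmatropic rearrangement of an allylic sulfonium or ammonium ylide.

In the reactant, N4 carries a positive formal charge and two methyl groups. It is also bonded to C5 and to C7. C5 carries a negative formal charge and is bonded to the ester carbon C8. C7 is joined to C2, which bears the methoxy group and is double-bonded to C3. Across the step C3-C5 forms and C7-N4 breaks, while C2-C7 rises to a double bond and C3-C2 drops to a single bond.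

The forecaster reasoned that the ester group on C5 would delocalize the negative charge and make the ylide less reactive, which would raise the barrier. It expected the methoxy group on C2 to make C3 a better partner and to lower the barrier, but its premise was probably mistaken, since this π donor makes C3 electron-rich and so a poorer match for the nucleophilic C5. The forecaster judged that the two influences would net out to a single figure for the barrier. The forecaster reasoned that losing the charge separation and gaining a strong carbon-carbon bond should make the step strongly exothermic, and that the transition state should therefore lie early. C3-C5 should then still be long at the transition state, while C7-N4 should have stretched only modestly. It guessed a length for each of the two bonds.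

The geometry comes before any energy. The calculation locates a saddle point with a single imaginary frequency of 260i cm-1. The forming bond has C3-C5 measuring 1.56 Å at the product end of the path and C3-C5 measuring 2.99 Å at the transition state. The forecast of 2.35 Å for C3-C5 was 0.64 Å too short. On the breaking side stand C7-N4 measuring 1.55 Å at the reactant end of the path and C7-N4 measuring 1.96 Å at the transition state. The forecast of 2.05 Å for C7-N4 was 0.09 Å too long, which counts as a hit.

Next comes the question of how far the bonds have travelled. By bond order is meant the Wiberg bond order in the IAO basis, by charge the IAO charge, at B3LYP-D3(BJ)/def2-SVP. The saddle point carries a bond order of 0.08 for C3-C5 at the transition state and a bond order of 0.50 for C7-N4. Within the chain of C3, C2 and C7, the computed structure has a bond order of 1.65 for C3-C2 and a bond order of 1.18 for C2-C7. In terms of progress, C3-C5 stands at 8% of its change in bond order, and C7-N4 stands at 43% of its change in bond order. The two forming and breaking bonds have made 25% of their change in bond order on average. The blind forecast that the transition state would be early holds: this is an early transition state.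

As for the course of the bonds, along the path the bonds change in one stage, and along the path C7-N4 changes before C3-C5. The motion at the saddle point divides as well: C7-N4 makes up 91% of the stretching of the two forming and breaking bonds in the imaginary mode, and C3-C5 makes up 9% of the stretching of the two forming and breaking bonds in the imaginary mode. Among the charges stand C5 with a charge of -0.42 e at the reactant end of the path and C5 with a charge of -0.29 e at the transition state. The allylic carbon has C7 with a charge of -0.15 e at the reactant end of the path and C7 with a charge of -0.25 e at the transition state.

The energies remain. Here the level is ωB97M-V/def2-TZVP//B3LYP-D3(BJ)/def2-SVP in the gas phase, energies are told in electronic energy and a barrier is measured from the reactant at its lowest located minimum, save where something else is named. The step as a whole carries a -38.0 kcal/mol reaction energy in electronic energy between the reactant and the product, each at its lowest located minimum at ωB97M-V/def2-TZVP//B3LYP-D3(BJ)/def2-SVP in the gas phase. Now the climb to the saddle point. Level after level on the same structures (the saddle point and the minima on both sides, from B3LYP-D3(BJ)/def2-SVP), the barrier in electronic energy above the reactant at its lowest located minimum in the gas phase reads 8.1 kcal/mol at B3LYP-D3(BJ)/def2-SVP, 9.2 kcal/mol at B3LYP/6-31G(d), 11.1 kcal/mol at PBE0-D3(BJ)/def2-SVP, 14.9 kcal/mol at ωB97X-D/6-311+G(d,p) and 16.6 kcal/mol at ωB97M-V/def2-TZVP. The blind forecast of 17.0 kcal/mol for the barrier in electronic energy above the reactant at its lowest located minimum at ωB97M-V/def2-TZVP//B3LYP-D3(BJ)/def2-SVP in the gas phase was 0.4 kcal/mol too high, which counts as a hit.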